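The forecaster thought first of a ring opening joined to a shift of the methyl group, with neither acid nor base to help. The structures themselves can be read plainly. The reactant `C=N[C:1]1([CH3:3])[O:6][CH:4]1O` holds a three-membered ring made of C1, O6 and C4. C1 carries the methyl carbon C3 and the nitrogen of the imine group, and C4 carries a hydroxyl group. In the product `C=N[C:1](=[O:6])[CH:4](O)[CH3:3]` the ring is gone. Between the two drawings, C4-O6 breaks, C3-C1 breaks, C4-C3 forms, and C1-O6 rises to a double bond. The four reacting atoms form a ring of four at the transition state.

The forecaster reasoned that the hydroxyl oxygen on C4 could steady the positive charge building up on C4 as the ring bond stretched. It reasoned that the ring bond could therefore loosen before the methyl group had committed to its shift, and that this should bring the barrier down somewhat. The forecaster judged methyl a poor migrating group, since it thought that methyl had neither a lone pair nor a pi system to spread the bridging electrons. The forecaster pictured the methyl carbon roughly evenly placed between C1 and C4, and it expected both partial bonds to be stretched beyond ordinary single bonds without being broken. On the barrier, the forecaster argued that the lack of a catalyst and the poor migrating group should keep it high. The forecaster thought that the new carbonyl bond would make the step strongly energy-releasing, so the transition state should not come late. It expected the bond changes to be comparably developed, and the guessed position was central.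

What the calculation shows of the geometry comes next. The saddle point has 1.68 Å for C3-C1 and 2.30 Å for C4-O6 and 2.27 Å for C4-C3 at the transition state. The methyl carbon thus sits nearer to C1 than to C4, less evenly placed than the forecaster pictured. For what follows on electrons, the charges are IAO charges and the bond orders are of Wiberg's kind, in the IAO basis, at B3LYP-D3(BJ)/def2-SVP on the data set's geometries. Around the four-membered arrangement the calculation gives a bond order of 0.22 for C4-O6 at the transition state and a bond order of 0.18 for C4-C3. The bond that ties the methyl carbon to its original neighbour appears with a bond order of 0.71 for C3-C1, and the carbon-oxygen bond that becomes the carbonyl with a bond order of 1.27 for C1-O6. On how far each has changed: C4-O6 has made 82% of its change in bond order, and C3-C1 has made 29% of its change in bond order. For the new carbon-carbon bond, C4-C3 has made 17% of its change in bond order. These bond changes are thus less evenly developed than the forecaster expected. Across the set, on average the three forming and breaking bonds stand at 43% of their change in bond order. On the ring bond and the methyl carbon's old bond: C4-O6 is further along than C3-C1 at the transition state. The charges at the two ends of the opened ring bond are given as C4 with a charge of 0.25 e at the transition state and O6 with a charge of -0.68 e.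

The energies need a convention: barriers are counted from the reactant as the data set optimised it on its own; unless something else is named they are given in electronic energy, in the gas phase, at B3LYP-D3/TZVP. The saddle point and the energies, at B3LYP-D3/TZVP, come from the RGD1 data set, which assigned the saddle point to this reaction with a trained classifier and reports no path followed from it at a DFT level; ours, on the data set's geometries, are the bond orders and charges, at B3LYP-D3(BJ)/def2-SVP. The data set lists this step in the opposite direction: the side told here as the reactant is the one that it lists as the product, and the barrier told here is counted from the data set's own energies of the saddle point and of that side. The calculation gives a barrier of 49.9 kcal/mol in electronic energy at B3LYP-D3/TZVP in the gas phase (above the reactant as the data set optimised it on its own). Between the two sides it gives a reaction energy of -21.3 kcal/mol in electronic energy at B3LYP-D3/TZVP in the gas phase (between the molecules of the two sides, each as the data set optimised it on its own). For the way back there is a reverse barrier in electronic energy at B3LYP-D3/TZVP in the gas phase (above the product as the data set optimised it on its own) that comes to 71.2 kcal/mol.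

The verdicts can now be taken item by item. On the barrier: the blind forecast of 44.0 kcal/mol for the barrier in electronic energy at B3LYP-D3/TZVP in the gas phase (above the reactant as the data set optimised it on its own) lies 5.9 kcal/mol under the calculated value. On the ring bond: the blind forecast of 2.05 Å for C4-O6 at the transition state is 0.25 Å shorter than the calculated value. On the new carbon-carbon bond: the forecast of 2.15 Å for C4-C3 is 0.12 Å shorter than the calculated value and counts as a hit. On the position of the saddle point: the blind forecast that the transition state would be central holds: the saddle point is central.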